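Notes to self on this step. The forecaster could see the structures, the bonds that change, the level and the medium, and it could see no number of the calculation. The step as drawn: `C/[N+:10]([CH2-:4])=[CH:5]/[C:8](C)=[O:9].COC(=O)C[C:3]#[CH:7]>>COC(=O)C[C:3]1=[CH:7][CH2:4][N:10](C)[C@@H:5]1[C:8](C)=[O:9]`. The step drawn here, read from left to right, is a 1,3-dipolar cycloaddition of an azomethine ylide to an alkyne. Partner A is `[CH2-:4]/[N+:10](C)=[CH:5]\[C:8](C)=[O:9]`, which bears C4, C5, C8, O9 and N10, and partner B is `[CH:7]#[C:3]CC(=O)OC`, which bears C3 and C7.

Reading the drawing first. C4 is the unsubstituted methylene end of the ylide and is bonded to N10, which carries a methyl group. C5 is the other end, and it carries the acetyl group, with O9 as the carbonyl oxygen on C8. C7 is the terminal alkyne carbon, and C3 is the internal one, which carries the methylene arm with the ester on it. Two bonds form: C4-C7 and C5-C3. C3-C7 is drawn triple on the left and double on the right, and C5-N10 goes from double to single. The drawn product holds a five-membered ring with one nitrogen in it. The path studied here is the one with the acetyl carbonyl group s-cis to the reacting C5-N10 double bond.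

Now the forecast. The forecaster reasoned that the ylide would be electron-rich and the alkyne a poor dipolarophile. It reasoned that the filled orbital of the dipole would attack the empty orbital of the alkyne. The largest coefficient of that filled orbital was thought to sit on C4. The forecaster judged C7 to be the more electrophilic alkyne end. The forecaster expected C4-C7 to be the shorter contact at the transition state, and it expected C5-C3 to stay stretched. For the barrier, the forecaster reasoned that an azomethine ylide should add readily to a multiple bond. It thought that the acetyl group would delocalise charge and make the dipole less reactive. The alkyne should offer no activation, and the forecaster judged that this balance would fix its figure for the barrier. The forecaster reasoned that the step should be strongly exothermic, with two new sigma bonds. It concluded that the transition state should lie early, with both forming bonds still long.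

What does the saddle point look like? The optimised structure has C5-C3 measuring 2.57 Å at the transition state. The forecast of 2.50 Å for C5-C3 was 0.07 Å too short, which counts as a hit. For scale, the path closes with C5-C3 measuring 1.53 Å at the product end of the path. On the other forming bond, the calculation has C4-C7 measuring 2.22 Å at the transition state. The forecast of 2.20 Å for C4-C7 was 0.02 Å too short, which counts as a hit. That one closes with C4-C7 measuring 1.50 Å at the product end of the path.

How far have the two bonds come? Some definitions for later me: the bond orders are of Wiberg's kind, in the IAO basis and the charges are IAO charges, at B3LYP-D3(BJ)/def2-SVP. The saddle point carries a bond order of 0.18 for C5-C3 at the transition state and a bond order of 0.32 for C4-C7. C5-C3 has covered 19% of the way to its product bond order, and C4-C7 has covered 31% of the way to its product bond order. The pair comes with a synchronicity of 0.76 at the transition state. The two forming bonds have made 25% of their change in bond order on average at the transition state. On the position of the saddle point along the path, the blind forecast that the transition state would be early holds: this is an early transition state. The path runs in one stage.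

The neighbouring bonds are worth writing down too. Around the ring being built, the calculation has a bond order of 2.56 for C3-C7 at the transition state, a bond order of 1.38 for C4-N10 and a bond order of 1.17 for C5-C8. The carbonyl comes in with a bond order of 1.68 for C8-O9.

Then the flow of charge between the two molecules. Partner A has given up 0.08 e of charge at the transition state, and partner B has taken up 0.08 e of charge at the transition state. Atom by atom, the path opens with -0.27 e on C5 at the reactant end of the path and reaches -0.20 e on C5 at the transition state. On the alkyne side it opens with -0.01 e on C3 at the reactant end of the path and reaches -0.04 e on C3 at the transition state.

Energies last, and one convention covers them: unless the sentence names something else, read every energy as electronic energy at ωB97M-V/def2-TZVP on geometries from B3LYP-D3(BJ)/def2-SVP in the gas phase and every barrier as measured from the complex of the two partners. Over the whole step the calculation has a reaction energy of -58.4 kcal/mol at ωB97M-V/def2-TZVP//B3LYP-D3(BJ)/def2-SVP in the gas phase, in electronic energy, between the minima at the two ends of the path. Now the cost of reaching the saddle point. The electronic distortion energy of partner A at B3LYP-D3(BJ)/def2-SVP in the gas phase, 9.3 kcal/mol, and that of partner B, 9.4 kcal/mol, are about the same. Against that stands an electronic interaction energy of -20.0 kcal/mol between the two distorted partners at the transition state at B3LYP-D3(BJ)/def2-SVP in the gas phase. How high is the climb? It comes out as a barrier of 14.7 kcal/mol at ωB97M-V/def2-TZVP//B3LYP-D3(BJ)/def2-SVP in the gas phase, in electronic energy, above the complex of the two partners. The blind forecast of 14.0 kcal/mol for the barrier in electronic energy above the complex of the two partners at ωB97M-V/def2-TZVP//B3LYP-D3(BJ)/def2-SVP in the gas phase was 0.7 kcal/mol too low, which counts as a hit.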